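At the reactant end of the path sits an open chain with a plus and a minus charge drawn on neighbouring atoms, and the whole step is drawn as `C[C:8](=[CH:4][CH-:2][N+:6](c1cccc([N+](=O)[O-])c1)=[CH2:3])[CH3:9]>>C[C:8](/[CH:4]=[CH:2]\[N:6](c1cccc([N+](=O)[O-])c1)[CH3:3])=[CH2:9]`.

Read the left side from the nitrogen. N6 carries the aryl ring with its nitro group, and it bears the formal plus charge. N6 is double-bonded to C3, a methylene end, and single-bonded to C2, which bears the formal minus charge. C2 is joined to C4, C4 is double-bonded to C8, and C8 holds two methyl groups. One of these is C9, and H9 is the hydrogen on it that the step moves.

Now the right side. C3 is a methyl group on N6, with H9 on it. C9 is a methylene end on C8. C2 and C4 are joined by a double bond, and N6 and C2 carry no formal charge there. The nitro group is drawn alike on both sides.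

Two bonds to hydrogen are drawn as changing: H9-C3 forms and H9-C9 breaks. The skeleton changes with them: C9-C8 rises to a double bond, C4-C2 rises to a double bond, C8-C4 drops to a single bond, and N6-C3 drops to a single bond. H9 leaves C9 and lands on C3, and between those two carbons stand C8, C4, C2 and N6.

The step drawn here, read from left to right, is a [1,6] shift of hydrogen from a methyl group, cis to the dipole on the far carbon of the vinyl group, to the methylene end of a vinyl azomethine ylide, giving an N-methyl-1-aminodiene.

To put numbers on this: what follows is electronic energy at B3LYP-D3(BJ)/def2-SVP in the gas phase, with each barrier counted from the minimum at the reactant end of the path, wherever nothing else is named. For the bonds to H9, the bond orders are of Wiberg's kind, in the IAO basis.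

Where on the way from C9 to C3 does the transition state lie? The transition state comes at 35% of the stretch of the path in which the bonds change.

Look at H9, C3 and C9 at that point. 35% into the stretch of the path in which the bonds change, the electronic energy at B3LYP-D3(BJ)/def2-SVP in the gas phase stands at 2.7 kcal/mol above the minimum at the reactant end of the path; H9-C3 is 1.57 Å long (bond order 0.31), H9-C9 is 1.25 Å long (0.62).

How far have the bond changes come at the transition state? Judged by how far the bond changes have come at the transition state, 29% on average (under 40% early, over 60% late), the transition state is early; the per cent of the stretch says where it lies on the way, which is another measure.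

How high is the climb? The calculation finds a barrier that comes to 2.7 kcal/mol in electronic energy above the minimum at the reactant end of the path at B3LYP-D3(BJ)/def2-SVP in the gas phase. Beside it stands a barrier that comes to 5.4 kcal/mol in electronic energy above the minimum at the reactant end of the path at ωB97M-V/def2-TZVP//B3LYP-D3(BJ)/def2-SVP in the gas phase.

The path has a single stage.

Then turn to H9 and the atoms C3 and C9 once again. 100% into the stretch of the path in which the bonds change, the electronic energy at B3LYP-D3(BJ)/def2-SVP in the gas phase stands at 21.1 kcal/mol below the minimum at the reactant end of the path; H9-C3 is 1.10 Å long (bond order 0.90), H9-C9 is 2.03 Å long (0.04).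

The point at 100% of that stretch is not the path's end: its energy stands 6.9 kcal/mol above the minimum at the product end of the path. The step as a whole has a reaction energy of -28.0 kcal/mol in electronic energy between the minima at the two ends of the path at B3LYP-D3(BJ)/def2-SVP in the gas phase.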